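`[N-:2]=[N+:5]=[O:1].COC(=O)c1ccc([C:9]#[C:4]C)cc1`

Five atoms make up the ring in which the bonds change, O1, N5, N2, C9 and C4, and the reaction as drawn is `[N-:2]=[N+:5]=[O:1].COC(=O)c1ccc([C:9]#[C:4]C)cc1>>COC(=O)c1ccc(-[c:9]2[n:2][n:5][o:1][c:4]2C)cc1`. As drawn, from left to right, this step is a 1,3-dipolar cycloaddition of nitrous oxide to an alkyne. On the left, O1, N5 and N2 form a chain of three atoms, with O1 and N2 at its ends. The other partner brings C4 and C9, the two carbons of the triple bond. C4 carries the methyl group, and C9 carries the benzene ring that bears the ester group. O1-C4 and N2-C9 are the two new bonds, and with them the chain and the carbon pair close into one ring.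

Between the two ends of this path lies a saddle point. What has to be known before anyone quotes its height? Which kind of energy is meant? From what zero is it counted, and with which method? Does the figure stay put when the zero or the method changes?

A convention comes before any figure: energies are given in electronic energy at ωB97M-V/def2-TZVP//B3LYP-D3(BJ)/def2-SVP in the gas phase and a barrier is counted from the separated molecules, unless something else is named. On that footing, the step faces a barrier of 30.1 kcal/mol in electronic energy above the separated molecules at ωB97M-V/def2-TZVP//B3LYP-D3(BJ)/def2-SVP in the gas phase.

A sceptic asks next about the zero. Separated molecules are one possible start. The two partners also form a complex, a minimum at the reactant end of the path, and a count can begin there. Counted from that complex, the step faces a barrier of 33.1 kcal/mol in electronic energy above the complex of the two partners at ωB97M-V/def2-TZVP//B3LYP-D3(BJ)/def2-SVP in the gas phase. What about the two zeros on the method that produced the geometries? Counted from the complex of the two partners the barrier in electronic energy at B3LYP-D3(BJ)/def2-SVP in the gas phase is 4.2 kcal/mol higher than counted from the separated molecules. The depth of the complex is no sharp number here: in a double-zeta basis close partners borrow each other's basis functions, and that lowers both the complex and the transition state by a few kcal/mol against the separated molecules.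

That leaves the method itself. Hold the geometries still and change only the way the energy is evaluated: what becomes of the figure? On the geometries optimised at B3LYP-D3(BJ)/def2-SVP, the saddle point's and those of the minima on both sides, the barrier in electronic energy above the separated molecules in the gas phase comes to 25.0 kcal/mol at B3LYP-D3(BJ)/def2-SVP, 28.2 kcal/mol at B3LYP-D3(BJ)/def2-TZVP, 30.4 kcal/mol at M06-2X/6-311+G(d,p), 29.7 kcal/mol at ωB97X-D/def2-SVP and 30.1 kcal/mol at ωB97M-V/def2-TZVP. Each change deserves a look of its own. What does a change of basis set alone do? Going from B3LYP-D3(BJ)/def2-SVP to B3LYP-D3(BJ)/def2-TZVP//B3LYP-D3(BJ)/def2-SVP, in electronic energy in the gas phase, raises the barrier, counted from the separated molecules, by 3.2 kcal/mol. And a change of functional on the same basis set? Going from B3LYP-D3(BJ)/def2-SVP to ωB97X-D/def2-SVP//B3LYP-D3(BJ)/def2-SVP, in electronic energy in the gas phase, raises the barrier, counted from the separated molecules, by 4.7 kcal/mol. And the comparison in which functional and basis set both change? Going from B3LYP-D3(BJ)/def2-SVP to M06-2X/6-311+G(d,p)//B3LYP-D3(BJ)/def2-SVP, in electronic energy in the gas phase, raises the barrier, counted from the separated molecules, by 5.4 kcal/mol.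

One question remains: where does the step lead? The drawn product holds the closed ring of five atoms, with the methyl group on C4 and the ring bearing the ester group on C9. The step shows a reaction energy that comes to -39.8 kcal/mol in electronic energy between the minima at the two ends of the path at B3LYP-D3(BJ)/def2-SVP in the gas phase. The path ends on a reaction energy that comes to -42.3 kcal/mol in electronic energy between the minima at the two ends of the path at ωB97M-V/def2-TZVP//B3LYP-D3(BJ)/def2-SVP in the gas phase.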